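`CO[C:6]([O:5][C@H:1](C1CCC1)[CH:8]=[CH2:4])=[CH2:9]`

The bond to be made is C9-C4 and the bond to be broken is O5-C1, in the reaction as drawn: `CO[C:6]([O:5][C@H:1](C1CCC1)[CH:8]=[CH2:4])=[CH2:9]>>CO[C:6](=[O:5])[CH2:9][CH2:4]/[CH:8]=[CH:1]/C1CCC1`. The step drawn here, read from left to right, is a Claisen-type [3,3]-sigmatropic rearrangement of an allyl vinyl or allyl aryl ether, sulfide or amine.

The reactant is one molecule, and every bond that changes lies within it. C6 carries three substituents: a methoxy group, the ether oxygen O5, and a terminal methylene, C9, joined to it by a double bond. O5 links C6 to C1, a stereocentre that bears one hydrogen, a cyclobutyl group and a vinyl group. In that vinyl group, C8 bears one hydrogen and is double-bonded to C4, the second terminal methylene. The two methylene ends, C9 and C4, are the carbons that have to meet, and they stand at the two ends of a chain running C9, C6, O5, C1, C8, C4. At the saddle point these reacting atoms form a ring of six atoms, a boat. The methoxy group on C6 and the cyclobutyl group on C1 stand outside that chain, and their own bonds stay as drawn.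

C6-O5 rises to a double bond, and C9-C6 drops to a single bond. C1-C8 rises to a double bond, and C8-C4 drops to a single bond.

The product is a methyl ester: C6 now bears the carbonyl oxygen O5, the methoxy group and C9, and the new C9-C4 bond joins two methylene carbons in the chain from C6 to C8. C1 is no longer a stereocentre; it bears its hydrogen and the cyclobutyl group on a double bond to C8, drawn trans.

On geometries from B3LYP-D3(BJ)/def2-SVP throughout: electronic energies in the gas phase, with barriers from the reactant at its lowest located minimum. From M06-2X/def2-TZVP to ωB97M-V/def2-TZVP this step's barrier goes from 27.4 kcal/mol to 26.0 kcal/mol: by -1.4 kcal/mol. The 2,091 steps of its class computed alike show -1.1 kcal/mol in the median for that change, eight of ten between -1.6 kcal/mol and -0.2 kcal/mol: this step lies inside that span. A next step of this class computed alike: its barrier at M06-2X/def2-TZVP plus the class's median, give or take 0.9 kcal/mol, is what to expect at ωB97M-V/def2-TZVP: it held in eight of ten or more of these steps. This step's own sum, 26.3 kcal/mol, misses its barrier at ωB97M-V/def2-TZVP by 0.3 kcal/mol: within the allowance.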